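The diene `C[C:6]([CH:8]=[CH2:1])=[CH2:7]` carries its methyl group on C6, the inner carbon bonded to the methylene end C7. The other inner carbon, C8, bears a hydrogen and is bonded to the methylene end C1. The aldehyde `Brc1ccc(C[CH:9]=[O:4])cc1` has its carbonyl carbon C9 double-bonded to O4 and bonded to a hydrogen and to a methylene group, which leads on to the bromophenyl ring.

Two new bonds must form between these molecules, and they can be placed in two ways. On the para paths C1-C9 and C7-O4 form, as drawn here for the exo para path: `C[C:6]([CH:8]=[CH2:1])=[CH2:7].Brc1ccc(C[CH:9]=[O:4])cc1>>C[C:6]1=[CH:8][CH2:1][C@H:9](Cc2ccc(Br)cc2)[O:4][CH2:7]1`. On the meta paths C7-C9 and C1-O4 form, as drawn here for the exo meta path: `C[C:6]([CH:8]=[CH2:1])=[CH2:7].Brc1ccc(C[CH:9]=[O:4])cc1>>C[C:6]1=[CH:8][CH2:1][O:4][C@H:9](Cc2ccc(Br)cc2)[CH2:7]1`. Each regiochemistry has an exo and an endo path, and these two make the same bonds. On all four paths C9-O4 drops to a single bond, C6-C7 and C1-C8 each drop to a single bond, and C6-C8 rises to a double bond.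

The forecaster reasoned that C9 would be the electrophilic end of the carbonyl group. The forecaster expected that C7 would be the diene terminus best able to donate, because a bond there would place developing positive character on the methyl-bearing C6. The forecaster reasoned that both meta paths would lie below both para paths. The forecaster expected that exo would lie below endo within each regiochemistry, because the exo arrangement should keep the benzyl group away from the diene. The forecaster judged that the regiochemical split would be the larger effect.

The setting, unless another is named: electronic energy, ωB97M-V/def2-TZVP//B3LYP-D3(BJ)/def2-SVP, the gas phase, with a barrier measured from the separated molecules. On the ordering of the four paths, the blind forecast that the barriers would rise in the order the exo meta path, the endo meta path, the exo para path and the endo para path does not hold: in rising order of the barrier in electronic energy above the separated molecules at ωB97M-V/def2-TZVP//B3LYP-D3(BJ)/def2-SVP in the gas phase: the exo meta path, 23.6 kcal/mol, and the endo para path, 24.0 kcal/mol, and the endo meta path, 24.4 kcal/mol, about the same; the exo para path, 25.8 kcal/mol.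

The gaps can now be read pair by pair. For the two paths that differ in both regiochemistry and name, the barrier in electronic energy above the separated molecules at ωB97M-V/def2-TZVP//B3LYP-D3(BJ)/def2-SVP in the gas phase of the exo meta path and that of the endo para path lie 0.4 kcal/mol apart, which counts as about the same, and the exo meta path and the endo para path lie too close to name a winner. Between the two exo paths, the barrier in electronic energy above the separated molecules at ωB97M-V/def2-TZVP//B3LYP-D3(BJ)/def2-SVP in the gas phase of the exo meta path lies 2.2 kcal/mol below that of the exo para path. Between the two meta paths, the barrier in electronic energy above the separated molecules at ωB97M-V/def2-TZVP//B3LYP-D3(BJ)/def2-SVP in the gas phase of the endo meta path and that of the exo meta path lie 0.8 kcal/mol apart, which counts as about the same. Across the series the calculation has a range of 2.2 kcal/mol between the lowest and the highest value of the barrier in electronic energy above the separated molecules at ωB97M-V/def2-TZVP//B3LYP-D3(BJ)/def2-SVP in the gas phase in the series.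

What do the four saddle points look like? At each of them the reacting atoms form a ring of six atoms. Bond orders are Wiberg bond orders in the IAO basis, at B3LYP-D3(BJ)/def2-SVP.

The exo para saddle point shows C1-C9 at 2.05 Å and C7-O4 at 2.06 Å at the transition state of the exo para path. This path has a synchronicity of 0.86 at the transition state of the exo para path, and the two forming bonds have made 41% of their change in bond order on average at the transition state of the exo para path.

The exo meta saddle point shows C7-C9 at 2.02 Å and C1-O4 at 2.10 Å at the transition state of the exo meta path. This path has a synchronicity of 0.80 at the transition state of the exo meta path, and the two forming bonds have made 40% of their change in bond order on average at the transition state of the exo meta path. For the two bonds of this path, at the transition state of the exo meta path, C7-C9 is further along than C1-O4.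

The endo meta saddle point shows C7-C9 at 2.03 Å and C1-O4 at 2.07 Å at the transition state of the endo meta path. This path has a synchronicity of 0.82 at the transition state of the endo meta path, and the two forming bonds have made 41% of their change in bond order on average at the transition state of the endo meta path.

The endo para saddle point shows C1-C9 at 2.01 Å and C7-O4 at 2.09 Å at the transition state of the endo para path. This path has a synchronicity of 0.81 at the transition state of the endo para path, and the two forming bonds have made 42% of their change in bond order on average at the transition state of the endo para path. Of its two bonds, C1-C9 is further along than C7-O4 at the transition state of the endo para path.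

As for position along the path, the transition state is central in all four paths.

A second set of barriers comes from the method used for the geometries. The exo para path has a barrier of 19.4 kcal/mol in electronic energy above the separated molecules at B3LYP-D3(BJ)/def2-SVP in the gas phase on the exo para path. For the exo meta path the calculation has a barrier of 17.6 kcal/mol in electronic energy above the separated molecules at B3LYP-D3(BJ)/def2-SVP in the gas phase on the exo meta path. The endo meta path comes to a barrier of 18.5 kcal/mol in electronic energy above the separated molecules at B3LYP-D3(BJ)/def2-SVP in the gas phase on the endo meta path. The endo para path shows a barrier of 17.0 kcal/mol in electronic energy above the separated molecules at B3LYP-D3(BJ)/def2-SVP in the gas phase on the endo para path.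

The last question concerns the six-membered rings at the end of each path. For these products, in rising order of the reaction energy in electronic energy between the separate, relaxed molecules of the two sides at ωB97M-V/def2-TZVP//B3LYP-D3(BJ)/def2-SVP in the gas phase: the endo para path, -29.7 kcal/mol, and the exo meta path, -29.5 kcal/mol, and the endo meta path, -29.4 kcal/mol, and the exo para path, -29.4 kcal/mol, about the same.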